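Which bonds have to break in `COC(=O)[C@@:8]12C[C@@H](C(F)(F)F)[C@@H:2]([CH:9]=[CH:7]1)[O:4][C:5]2=O>>COC(=O)[C:8]1=[CH:7][CH:9]=[CH:2][C@H](C(F)(F)F)C1.O=[C:5]=[O:4]`, and which others change their order?

As drawn, from left to right, this step is a retro-Diels-Alder loss of carbon dioxide from the bicyclic adduct of a 2-pyrone and an alkene.

Two bonds have to break: C8-C5 and C2-O4. No bond forms between atoms that start apart. In the reactant, C8 and C2 are the bridgeheads of a bicycle, and three bridges of two atoms each join them. One bridge is the alkene C7 and C9, with C7 on C8 and C9 on C2. The second is the lactone bridge, with its carbonyl carbon C5 on C8 and its ring oxygen O4 on C2. The third is saturated: a methylene carbon on C8 and, on C2, a carbon that bears a trifluoromethyl group. C8 also carries a methyl ester group, and C2 carries one hydrogen. The lactone bridge leaves as carbon dioxide: O4-C5 rises to a double bond, and C5 ends up bonded to two oxygens and nothing else. In the carbon ring left behind, C8-C7 rises to a double bond, C9-C2 rises to a double bond, and C7-C9 drops to a single bond. That product ring has six carbons: C8, C7, C9, C2, the carbon with the trifluoromethyl group, and the methylene carbon. Its C8 is now an alkene carbon that bears the ester group.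

The zero of every barrier is the reactant at its lowest located minimum; every structure stays as optimised in the gas phase; a solvent model changes the energy alone; barriers are told in electronic energy, at B3LYP-D3(BJ)/def2-SVP.

From a conductor-like polarizable continuum model of acetonitrile to the SMD (solvation model based on density) continuum model of acetonitrile this step's barrier goes from 28.6 kcal/mol to 28.9 kcal/mol, a shift of +0.3 kcal/mol with the change of model.

Taking the 400 counted steps of the class together, the shifts centre on a median of +0.3 kcal/mol, with eight of ten inside +0.1 kcal/mol to +0.4 kcal/mol; this step is one of the counted; it lies within that span.

For a further step that belongs to this class, the barrier in the conductor-like model of acetonitrile plus 0.3 kcal/mol serves as the estimate of the one in the SMD model of acetonitrile; that estimate has a margin of 0.2 kcal/mol, the span's greatest distance from the median; no error of a continuum model is in that margin, only the spread of the shift; more than half of the median shift is margin here (0.2 kcal/mol of 0.3 kcal/mol): the direction carries to a further step, the size much less so.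

Put to this step, the rule gives 28.6 kcal/mol plus 0.3 kcal/mol, or 28.9 kcal/mol: to the tenth the barrier computed in the SMD model of acetonitrile; the barrier in the conductor-like model of acetonitrile, left as it is, lies 0.3 kcal/mol from the value computed in the SMD model of acetonitrile.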